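What sits at the reacting atoms in `C/[N+:7]([O-:4])=[CH:1]/C#N.C[CH:3]=[S:8]>>C[N:7]1[O:4][C@@H:3](C)[S:8][C@H:1]1C#N`: a methyl group on N7, a cyano group and one hydrogen on C1, a methyl group and one hydrogen on C3. The step drawn here, read from left to right, is a 1,3-dipolar cycloaddition of a nitrone to a thiocarbonyl group. Left side, the nitrone: N7 carries a formal positive charge, holds O4, which carries a formal negative charge, and is double-bonded to C1. Its partner is thioacetaldehyde, with C3 double-bonded to S8. Right side: one neutral molecule, a ring of five atoms running N7, O4, C3, S8, C1 and back to N7. New on the product side are C1-S8 and O4-C3. C1-N7 drops to a single bond, and S8-C3 drops to a single bond. C1 and C3 are both stereocentres in the product as drawn. One set of geometries, optimised at B3LYP-D3(BJ)/def2-SVP, serves both levels; by reaction energy is meant the difference between the separate, relaxed molecules of the two sides; the energies are electronic, in the gas phase. From B3LYP-D3(BJ)/def2-SVP to ωB97M-V/def2-TZVP this step's reaction energy goes from -25.6 kcal/mol to -31.2 kcal/mol; the shift is -5.6 kcal/mol. Among the 48 steps counted for this class, shifts run from -6.5 kcal/mol to -3.1 kcal/mol in eight cases of ten, with a median of -4.7 kcal/mol; among those counted, this step lies inside that span. For a further step in this class, take 4.7 kcal/mol off the value at B3LYP-D3(BJ)/def2-SVP, and the result estimates that step's reaction energy at ωB97M-V/def2-TZVP, allowing 1.8 kcal/mol, as far as that span reaches from the median; the margin is on the shift between the two levels alone, not on how accurate either level is. Worked on this step, -25.6 kcal/mol less 4.7 kcal/mol makes -30.3 kcal/mol, where ωB97M-V/def2-TZVP gives -31.2 kcal/mol, a gap of 0.9 kcal/mol, inside the margin; without the median shift the two values lie 5.6 kcal/mol apart.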